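A: The forecaster pictured a carbon group handed across a ring while a proton crosses on the other side. The starting molecule is `C=CC(C)(N)C(=C)C(=O)O`, and with labels on the reacting atoms the step is `C=C([C:2](O)=[O:3])[C:9](C)([CH:4]=C)[NH2:7]>>[H]/[N:7]=[C:9](\C)C(=C)[C:2](O)([OH:3])[CH:4]=C`.

B: Read me the bonds off the drawing.

A: C9 bears a methyl group, the amino nitrogen N7, the vinyl carbon C4 and the branch that leads to the acid carbon C2. C9-C4 breaks and C2-C4 forms. N7-H7 breaks and O3-H7 forms. C9-N7 rises to a double bond, and C2-O3 drops to a single bond. The product `[H]/[N:7]=[C:9](\C)C(=C)[C:2](O)([OH:3])[CH:4]=C` has an imine at C9 and two hydroxyl groups on C2. The reacting atoms form a ring of six atoms at the transition state.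

B: How did the forecaster argue toward a barrier?

A: The forecaster reasoned that a migrating carbon would have to bridge both of its partners through long partial bonds. It thought that such overlap should be poorer than in the transfer of a hydrogen. The forecaster judged that the product would offer no strong pull. On both counts it expected a costly step.

B: And the proton?

A: The forecaster expected H7 to sit roughly midway at the transition state, somewhat on the nitrogen side. It reasoned that the oxygen would become basic only as the carbonyl bond lengthens. It also thought that the carbon migration would trail.

B: What about the position of the transition state along the path?

A: The forecaster reasoned that a tightly coupled rearrangement without a strong pull should have a central transition state.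

B: Then the geometry. Where does the proton start?

A: The optimised reactant has an N7-H7 distance of 1.02 Å at the reactant end of the path. At the saddle point the calculation finds an N7-H7 distance of 1.06 Å at the transition state. On that length, the forecast of 1.22 Å for N7-H7 is 0.16 Å longer than the calculated value.

B: The other side of the proton?

A: The oxygen contact comes out as an O3-H7 distance of 1.59 Å. The forecast of 1.30 Å for O3-H7 is 0.29 Å shorter than the calculated value. The finished bond shows an O3-H7 distance of 0.99 Å at the product end of the path.

B: Now the carbon skeleton.

A: The optimised starting structure has a C9-C4 distance of 1.53 Å at the reactant end of the path. The saddle point shows a C9-C4 distance of 2.60 Å at the transition state and a C2-C4 distance of 2.18 Å.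

B: How is the progress of each bond counted?

A: A convention is needed here: by bond order is meant the Wiberg bond order in the IAO basis, by charge the IAO charge. For the carbon pair, C9-C4 has made 88% of its change in bond order at the transition state, and C2-C4 has made 33% of its change in bond order. For the proton pair, N7-H7 has made 22% of its change in bond order, and O3-H7 has made 19% of its change in bond order. The forecaster's guess that the carbon migration would trail does not hold: on this measure the carbon pair is ahead of the proton pair.

B: Does the path have a sequence?

A: Along the path C9-C4 changes before C2-C4, and along the path N7-H7 and O3-H7 change together. Along the path the bonds change in one stage.

B: Do the charges on the migrating carbon and on its old partner move?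

A: C4 carries -0.13 e on C4 at the reactant end of the path and -0.30 e on C4 at the transition state. C9 carries 0.14 e on C9 at the reactant end of the path and 0.27 e on C9 at the transition state.

B: The four bonds as a whole?

A: Over the set, the four forming and breaking bonds have made 40% of their change in bond order on average. As to where the saddle point lies, the blind forecast that the transition state would be central holds: this is a central transition state.

B: That leaves the energies. Under which convention?

A: For all of them, energies are given in electronic energy at B3LYP-D3(BJ)/def2-SVP in the gas phase, unless something else is named, and a barrier is counted from the minimum at the reactant end of the path. The two ends of the path are separated by a reaction energy in electronic energy between the minima at the two ends of the path at B3LYP-D3(BJ)/def2-SVP in the gas phase that comes to 16.1 kcal/mol.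

B: And the height of the climb?

A: The computed path has a barrier in electronic energy above the minimum at the reactant end of the path at B3LYP-D3(BJ)/def2-SVP in the gas phase that comes to 62.3 kcal/mol. The blind forecast of 42.0 kcal/mol for the barrier in electronic energy above the minimum at the reactant end of the path at B3LYP-D3(BJ)/def2-SVP in the gas phase lies 20.3 kcal/mol under the calculated value. B3LYP-D3(BJ)/def2-SVP puts this step's barrier too low: on the same geometries ωB97M-V/def2-TZVP gives 70.4 kcal/mol.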